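What sits on the reacting atoms? In `Fc1ccc([CH2:1][Br:7])cc1` the carbon C1 is a methylene group that carries the bromine Br7 and is joined to a benzene ring; a fluorine stands on the ring carbon opposite to that methylene. In `C[C:9](=O)[O-:2]` the oxygen O2 bears the formal negative charge and is bonded to C9, which also holds a methyl group and a doubly bonded oxygen.

Which bonds must change? In the product `C[C:9](=O)[O:2][CH2:1]c1ccc(F)cc1` the acetate is attached to the methylene carbon, and the bromine leaves as `[Br-:7]`. So O2-C1 forms and C1-Br7 breaks, in the same step.

How high should the climb be? The forecaster reasoned that the ring next to the reacting carbon would spread out the positive charge building there and ease the substitution. It expected the fluorine to change this only slightly. The forecaster thought the acetate a middling nucleophile because its charge is shared between two oxygens, so the climb should exceed that of an alkoxide. It also reasoned that a polar aprotic medium would leave the anion less tied down than a protic one would.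

Where should the step end in energy? The forecaster argued that a stronger carbon-oxygen bond would replace a weaker bond to bromine. It expected the charge to settle on a polarizable bromide that the continuum would treat kindly, so the product side should lie below the starting complex.

Before any energy, the convention: the level is ωB97M-V/def2-TZVP//B3LYP-D3(BJ)/ma-def2-SVP (with p functions on hydrogen) in a conductor-like polarizable continuum model of acetonitrile and the energies are given in electronic energy, unless something else is named; a barrier is counted from the complex of the two partners; the geometries were optimised in that medium too.

How high is the saddle point? The calculation finds a barrier in electronic energy above the complex of the two partners at ωB97M-V/def2-TZVP//B3LYP-D3(BJ)/ma-def2-SVP (with p functions on hydrogen) in a conductor-like polarizable continuum model of acetonitrile that comes to 13.4 kcal/mol. The blind forecast of 18.0 kcal/mol for the barrier in electronic energy above the complex of the two partners at ωB97M-V/def2-TZVP//B3LYP-D3(BJ)/ma-def2-SVP (with p functions on hydrogen) in a conductor-like polarizable continuum model of acetonitrile lies 4.6 kcal/mol over the calculated value.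

Where does the path end? The two ends of the path are separated by a reaction energy of -22.6 kcal/mol in electronic energy between the minima at the two ends of the path at ωB97M-V/def2-TZVP//B3LYP-D3(BJ)/ma-def2-SVP (with p functions on hydrogen) in a conductor-like polarizable continuum model of acetonitrile. As to this reaction energy, the blind forecast of -15.0 kcal/mol for the reaction energy in electronic energy between the minima at the two ends of the path at ωB97M-V/def2-TZVP//B3LYP-D3(BJ)/ma-def2-SVP (with p functions on hydrogen) in a conductor-like polarizable continuum model of acetonitrile lies 7.6 kcal/mol over the calculated value.

What do other levels make of the same geometries? Set side by side, the barrier in electronic energy above the complex of the two partners in a conductor-like polarizable continuum model of acetonitrile, always with the saddle point and the minima on both sides as optimised at B3LYP-D3(BJ)/ma-def2-SVP (with p functions on hydrogen), comes to 9.7 kcal/mol at B3LYP-D3(BJ)/ma-def2-SVP (with p functions on hydrogen), 14.1 kcal/mol at M06-2X/def2-TZVP, 11.4 kcal/mol at PBE0-D3(BJ)/def2-TZVP, 14.4 kcal/mol at ωB97X-D/def2-TZVP and 13.4 kcal/mol at ωB97M-V/def2-TZVP.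

What does the medium do to this number? For the least polar medium considered, going from the gas phase to a conductor-like polarizable continuum model of dichloromethane at B3LYP-D3(BJ)/ma-def2-SVP (with p functions on hydrogen), both on the geometries optimised in a conductor-like polarizable continuum model of acetonitrile, in electronic energy, raises the barrier, counted from the complex of the two partners, by 8.6 kcal/mol. Next, going from the gas phase to a conductor-like polarizable continuum model of acetonitrile at B3LYP-D3(BJ)/ma-def2-SVP (with p functions on hydrogen), both on the geometries optimised in a conductor-like polarizable continuum model of acetonitrile, in electronic energy, raises the barrier, counted from the complex of the two partners, by 9.4 kcal/mol. Finally, going from the gas phase to a conductor-like polarizable continuum model of water at B3LYP-D3(BJ)/ma-def2-SVP (with p functions on hydrogen), both on the geometries optimised in a conductor-like polarizable continuum model of acetonitrile, in electronic energy, raises the barrier, counted from the complex of the two partners, by 9.6 kcal/mol.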